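`C[C:2]#[N+:3][N-:7]c1ccccc1.C[C:4]#[CH:5]>>C[c:2]1[n:3][n:7](-c2ccccc2)[c:4](C)[cH:5]1`

`C[C:2]#[N+:3][N-:7]c1ccccc1.CO[C:4]#[CH:5]>>CO[c:4]1[n:7](-c2ccccc2)[n:3][c:2](C)[cH:5]1`

Taken from left to right as drawn, each of the two reactions is a 1,3-dipolar cycloaddition of a nitrile imine to an alkyne.

One change separates the two drawings: the group on C4 is a methyl group in the methyl member and a methoxy group in the methoxy member. The left-hand side of each reaction holds two molecules. One is the same nitrile imine in both, with a methyl group on C2, a triple bond C2-N3, then N3 bonded to N7, which carries a phenyl group; N3 has a formal plus charge, N7 a formal minus charge. The other is the alkyne, with C4 triple-bonded to C5 and a hydrogen on C5. The right-hand side of each reaction is one molecule with a five-membered ring. Two bonds are new there, in both members: C2-C5 forms and N7-C4 forms. No bonded atom pair of the left-hand side comes apart: C2-N3 and C5-C4 are drawn triple on the left and are ring bonds on the right. The formal charges on N3 and N7 are gone. The changed group stands directly on C4 on both sides: in the methyl member through its carbon, in the methoxy member through its oxygen. C4 is an atom whose bonds change: on the left it has the triple bond to C5, on the right it is the ring atom bonded to N7.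

The structures of reactants and products were optimised once, at B3LYP-D3(BJ)/def2-SVP, and both levels use them; neither the kind of energy nor the medium changes: each number is an electronic reaction energy in the gas phase; right-hand side less left-hand side, taken between the separate, relaxed molecules of the two sides: that is either member's reaction energy; which member has the lower, that is the more negative, reaction energy is said only for differences above 1.0 kcal/mol.

At B3LYP-D3(BJ)/def2-SVP, -104.6 kcal/mol is computed as the reaction energy of the methyl member, -113.8 kcal/mol as that of the methoxy member; the difference comes to 9.2 kcal/mol, and the lower value belongs to the methoxy member.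

The methyl member has a reaction energy of -97.3 kcal/mol at B3LYP-D3(BJ)/def2-TZVP, the methoxy member one of -105.7 kcal/mol, so that the methoxy member lies 8.4 kcal/mol lower.

Run the methoxy member's reaction forwards and the methyl member's backwards, on paper: the energy of that exchange is the methoxy member's reaction energy less the methyl member's.

The shifts from B3LYP-D3(BJ)/def2-SVP to B3LYP-D3(BJ)/def2-TZVP are +7.3 kcal/mol (the methyl member) and +8.1 kcal/mol (the methoxy member); the difference between the two changes by 0.8 kcal/mol, from -9.2 kcal/mol to -8.4 kcal/mol.

For 190 counted pairs from 199 reactions of the class, this change of level shifts a reaction energy by 8.5 kcal/mol and the difference within a pair by 0.5 kcal/mol, median sizes; in eight pairs out of ten the difference changes by at most 0.8 kcal/mol; of 136 pairs with a lower member at B3LYP-D3(BJ)/def2-SVP, that member is still the lower at B3LYP-D3(BJ)/def2-TZVP in 128, the other one in none, and the call is too close in 8; this pair was itself counted for the class.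

For a pair of the class that was not counted, take the difference at B3LYP-D3(BJ)/def2-TZVP to be its value at B3LYP-D3(BJ)/def2-SVP: within 0.8 kcal/mol of that value eight times out of ten; the lower member stays the lower in 128 of 136 pairs that can be ranked; for a single reaction energy the median shift is 8.5 kcal/mol: at least twice a difference's 0.5 kcal/mol; the accuracy of either level is not what these counts test.

This pair's own difference changes by 0.8 kcal/mol between the two settings, within the rule's 0.8 kcal/mol; and the methoxy member keeps the lower reaction energy from B3LYP-D3(BJ)/def2-SVP to B3LYP-D3(BJ)/def2-TZVP.

How often such an estimate holds was counted on some computed cases of the class; for further cases it may hold less often.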